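Here is the step as drawn: `c1(Cl)ccc(O)c2C(C[C@@H](Sc21)C[CH:1]=[O:8])=O.c1c(cccc1)N1N=C2N(CCC2)[C:7]1.CO>>C1[C@H](C[C@@H:1]([c:7]2[n+](nc3CCCn23)-c2ccccc2)[O-:8])Sc2c(Cl)ccc(c2C1=O)O.CO`.

I begin with the bonds. C1-C7 has to form. O8-C1 becomes a single bond. The step is an addition of an N-heterocyclic carbene to an aldehyde, with methanol beside the oxygen.

Now I look at the atoms. C1 is the aldehyde carbon of the substrate. It carries O8, one hydrogen and a methylene group. That methylene is bonded to the ring carbon that bears sulfur. C7 sits in the phenyltriazolylidene between two nitrogens, and one of those nitrogens bears the phenyl group. The substrate also holds a ketone, a phenol hydroxyl and a chlorine, none of them on C1 or on its neighbouring methylene. The methanol stands on both sides of the arrow, unchanged as drawn.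

I check the charges in the product. O8 carries a formal negative charge, and the nitrogen with the phenyl group carries a formal positive one.

Three questions are open for me. How long is C1-C7 at the saddle? How much of the double bond does O8-C1 keep there? How large is the barrier?

I take the geometry now. The saddle point shows C1-C7 at 2.13 Å. I set beside that C1-C7 measuring 1.52 Å at the path's product end.

Next the bond orders. Here bond orders are Wiberg's, computed with GFN2-xTB. The transition state carries C1-C7 with a bond order of 0.35 at the saddle point and O8-C1 with a bond order of 1.62.

Now the energy: numbers mean gas-phase electronic energy, measured from the path's first minimum; in that minimum the molecules lie together as one complex. The source of energies and coordinates is a neural network potential, OrbMol v2. The potential imitates ωB97M-V with def2-TZVPD. A small network taught on similar steps at the potential's target DFT level corrected each electronic energy.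

I ask for the height. The computation yields a 4.3 kcal/mol barrier. Only one starting arrangement and conformer of the partners was followed.

Where does the step finish? This step has an energy change of -11.9 kcal/mol from start to end of the path, where the products lie together as one complex. Not drawn is a hydrogen bond at all three points, from a hydroxyl hydrogen of the methanol to O8.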